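The bonds to be made and broken are read from the two sides of the labelled reaction `C[C:8](C)=[N+:5](c1ccccc1Cl)[BH3-:6]>>C[CH:8](C)[N:5](c1ccccc1Cl)[BH2:6]`. As drawn, from left to right, this step is a hydride shift from boron to carbon in the Lewis adduct of a borane and an imine. The step starts from the Lewis adduct of the borane and the imine, and the B-N bond stays; the saddle point and the path are computed here for that adduct alone, in the gas phase. The reactant is the single molecule `[BH3-:6][N+:5](=[C:8](C)C)c1ccccc1Cl`, and the product is the single molecule `[BH2:6][N:5](c1ccccc1Cl)[CH:8](C)C`. On the product side, H6-C8 is the new bond. B6-H6 breaks. H6 is bonded to B6 on the left and to C8 on the right, and these two atoms share the neighbour N5. The C8-N5 bond is drawn double in the reactant and drops to a single bond in the product. The reactant carries two formal charges, plus on N5 and minus on B6, whereas the product is drawn with none. B6 bears three hydrogens in the reactant, H6 among them, and two in the product. C8 bears two methyl groups. It has no hydrogen in the reactant, and H6 is its one hydrogen in the product, where C8 is the central carbon of an isopropyl group on N5. N5 also bears a benzene ring, with a chlorine on the ring carbon next to the one bonded to N5. Energies, geometries and harmonic frequencies alike come from B3LYP-D3(BJ)/def2-SVP, gas phase; in this class one molecule becomes another; both reaction energies are taken between the reactant and the product, each at its lowest located minimum, the reactant side's energy being taken off the product side's. A correction of +2.8 kcal/mol leads from this step's reaction energy of -23.5 kcal/mol in electronic energy to -20.7 kcal/mol with zero-point energy. Every vibration keeps some energy even at absolute zero, its zero-point energy; the number of molecules stays the same, so no free motion is traded for vibration: the correction comes from vibrations that have grown stiffer or softer. Taking every class together, over 14,077 computed steps in which one molecule becomes another, none larger than 26 non-hydrogen atoms, 0.0 kcal/mol is the median correction, and from -0.9 kcal/mol to +1.8 kcal/mol lie four in five; a step of an unknown class can go by its electronic reaction energy alone, give or take 1.8 kcal/mol. +1.8 kcal/mol is the median correction of 90 counted steps of this one class; four in five of them lie from +1.1 kcal/mol to +2.8 kcal/mol; this step's own correction lies at the upper end of that range. On a further step of the class the estimate of the reaction energy with zero-point energy is its electronic reaction energy plus 1.8 kcal/mol, give or take 1.0 kcal/mol, that range's farthest reach from its median; the margins told here describe the correction's spread, not the reaction energy's accuracy. On this step the coarser rule adds nothing: -23.5 kcal/mol against -20.7 kcal/mol computed, 2.8 kcal/mol apart, outside the coarser rule's margin of 1.8 kcal/mol. The class's rule yields -23.5 kcal/mol plus 1.8 kcal/mol, that is -21.7 kcal/mol, and leaves 1.0 kcal/mol to the computed -20.7 kcal/mol: inside the class's margin of 1.0 kcal/mol; of the two the class's rule lands nearer.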